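Question: which bonds change in the step `CC(C)OC[CH2:1][C:3](=O)[CH:6]=[N+:2]=[N-:4]>>CC(C)OC[CH2:1][CH:6]=[C:3]=O.[N:2]#[N:4]`, and what barrier does the calculation give for it?

The reactant `CC(C)OC[CH2:1][C:3](=O)[CH:6]=[N+:2]=[N-:4]` is an open chain. C6 bears one hydrogen and the diazo group, in which N2 carries the positive formal charge and the terminal N4 the negative one; the molecule as a whole is neutral. C6 is bonded to the carbonyl carbon C3, which also bears the carbonyl oxygen and the methylene carbon C1. Beyond C1 stand a second methylene group and then an ether oxygen with an isopropyl group on it.

As drawn, from left to right, this step is a Wolff rearrangement.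

The reacting atoms are C1, C3, C6, N2 and N4. The second methylene group and the isopropyl ether stay attached to C1, and none of their bonds stands among those that change. The carbonyl oxygen stays on C3, and the hydrogen stays on C6. Two bonds break: C1-C3, which joins the chain to the carbonyl carbon, and C6-N2, which joins the diazo group to its carbon. One bond forms: C1-C6, a new bond from the methylene carbon to the diazo carbon. C3-C6 rises to a double bond, and N2-N4 rises to a triple bond. The organic product is the ketene `CC(C)OC[CH2:1][CH:6]=[C:3]=O`, in which C3 now bears two double bonds, one to C6 and one to oxygen, and C6 bears the chain. The two nitrogen atoms depart as neutral dinitrogen, `N#N`.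

Counted from the reactant at its lowest located minimum: electronic energies, gas phase, geometries from B3LYP-D3(BJ)/def2-SVP throughout. At B3LYP-D3(BJ)/def2-SVP this step's barrier is 43.5 kcal/mol, at B3LYP-D3(BJ)/def2-TZVP 37.8 kcal/mol: a move by -5.7 kcal/mol. That move has a median of -5.7 kcal/mol in its class (97 steps computed alike) and runs from -6.3 kcal/mol to -4.9 kcal/mol in eight of ten: this step lies inside that span. The barrier at B3LYP-D3(BJ)/def2-SVP with the class's median added came within 0.8 kcal/mol of the barrier at B3LYP-D3(BJ)/def2-TZVP in eight of ten or more of these steps: allow for as much on a next step of the class. Tried on this step: 37.8 kcal/mol expected, 37.8 kcal/mol found at B3LYP-D3(BJ)/def2-TZVP: off by 0.0 kcal/mol, inside the allowance.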